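`N#C/[CH:8]=[CH:1]/[CH:2]=[CH2:7].C1CC1[CH:6]=[O:9]>>N#C[C@@H:8]1[CH:1]=[CH:2][CH2:7][O:9][C@@H:6]1C1CC1` As drawn, a conjugated diene that bears a cyano group at one end meets the carbonyl group of an aldehyde that bears a cyclopropyl ring. Of the two ends of the diene and the two atoms of the carbonyl group, whose charge changes most toward the positive side on the way to the transition state? The two new bonds C8-C6 and C7-O9 form and close a six-membered ring that holds the oxygen atom.

For the starting point of these numbers, the reactant end of the path is one complex in which the two partners lie side by side.

The IAO charges on the labelled atoms, at B3LYP-D3(BJ)/def2-SVP, in e, each at the reactant end of the path, at the transition state and at the product end: C8 -0.19, -0.23, -0.15; C1 -0.09, -0.08, -0.15; C2 -0.14, -0.20, -0.15; C7 -0.26, -0.10, -0.04; C6 0.27, 0.19, 0.11; O9 -0.41, -0.41, -0.39.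

Among these atoms, on the way to the transition state C7 has become more positive by 0.16 e: the largest such shift among the labelled atoms. C7 is the unsubstituted methylene end of the diene, joined to C2 in the drawing and bonded to the carbonyl oxygen O9 in the ring. About half of the shift in charge on the labelled atoms is done by the transition state.

The Wiberg bond orders (IAO basis, at B3LYP-D3(BJ)/def2-SVP) of the bonds that change, again at the reactant end of the path, the transition state and the product end: C8-C6 0.00, 0.39, 0.94; C7-O9 0.01, 0.47, 0.97; C1-C2 1.12, 1.50, 1.92; C8-C1 1.75, 1.32, 0.99; C2-C7 1.88, 1.36, 1.02; C6-O9 1.86, 1.40, 0.95.

The synchronicity at the transition state is 0.93: it is counted only over the bonds that form or break (C8-C6 and C7-O9), not over those that only change their order, and 1 would mean that all of them have gone through the same share of their change in bond order. C8-C6 joins the diene carbon that bears the cyano group to the carbonyl carbon that bears the cyclopropyl ring, and C7-O9 joins the methylene end to the oxygen atom. The transition state has a single imaginary frequency of 567i cm-1; of the stretching of the two forming bonds in that mode C7-O9 makes up the largest share, 56%. Two of the changing bonds end at C7, the new bond to oxygen and the former double bond to C2. Reactant end of the path, transition state, product end: in that order, the sum of the Wiberg orders of the changing bonds that end at one atom: C7 (C7-O9 and C2-C7): 1.89, 1.83, 1.99, the transition state's neither the lowest nor the highest of the three by as much as 0.10.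

For the endo ring of six reacting atoms at the transition state, the calculation gives a barrier of 27.5 kcal/mol in electronic energy above the separated molecules at ωB97M-V/def2-TZVP//B3LYP-D3(BJ)/def2-SVP in the gas phase.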